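Put yourself in the seat of somebody who sees two drawn molecules and nothing else. The forecaster thought at once of a cycloaddition in which both new bonds would close in a single event. You can read the bookkeeping off the drawings yourself: partner A is `[O-:7][N+:6]#[C:8]c1cccc(F)c1`, which bears N6, O7 and C8, and partner B is `[CH:3]1=[CH:5]C1`, which bears C3 and C5. C8-C5 forms and O7-C3 forms, and the result is `Fc1cccc(C2=NO[C@@H]3C[C@H]23)c1`, a five-membered ring fused to the three-membered one.

What caught the forecaster's eye next? The forecaster reasoned that the double bond inside the small ring of partner B would need only slight rehybridization on the way to the product. It thought that the orbitals of that alkene should lie unusually high and be reactive. The fluorinated aryl group on C8 was expected to tune the energetics slightly and to decide nothing. On those grounds the forecaster expected a low barrier.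

How would the saddle point look? The forecaster argued that a low barrier in a strongly energy-releasing ring closure should go with an early transition state, with both forming bonds expected to be still long. It reasoned further that the carbon end of partner A should carry the larger orbital coefficient, so that the carbon-carbon contact would be the shorter of the two and the carbon-oxygen contact the longer.

Now to the optimised structure. The reacting atoms form a ring of five atoms at the saddle point, and you meet there a single imaginary frequency of 413i cm-1. Look at the carbon-carbon contact: the geometry has C8-C5 measuring 2.28 Å at the transition state. The forecast of 2.25 Å for C8-C5 was 0.03 Å too short, which counts as a hit. And the oxygen end? The same structure shows O7-C3 measuring 2.43 Å. On that distance, the forecast of 2.45 Å for O7-C3 was 0.02 Å too long, which counts as a hit.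

How much bonding do these contacts carry? You need a convention here: charges are IAO charges and bond orders are Wiberg bond orders in the IAO basis, at B3LYP-D3(BJ)/def2-SVP. In those terms C8-C5 has covered 23% of the way to its product bond order at the transition state, and O7-C3 has covered 17% of the way to its product bond order. Put into one figure, on average the two forming bonds stand at 20% of their change in bond order. As for where the saddle point lies along the path: the blind forecast that the transition state would be early holds: the saddle point is early.

What does it cost to bring the two molecules into that shape? A word on the energies comes before any of them: barriers are counted from the separated molecules; unless something else is named they are given in enthalpy, in the gas phase, at ωB97M-V/def2-TZVP//B3LYP-D3(BJ)/def2-SVP. Split into its parts, the 13.0 kcal/mol of electronic energy to distort partner A, the 3.7 kcal/mol of electronic energy to distort partner B and the electronic interaction energy of -11.4 kcal/mol between them add up to the barrier of 5.3 kcal/mol in electronic energy above the separated molecules at B3LYP-D3(BJ)/def2-SVP in the gas phase. The whole reaction comes out with a -72.8 kcal/mol reaction energy in enthalpy between the separate, relaxed molecules of the two sides at ωB97M-V/def2-TZVP//B3LYP-D3(BJ)/def2-SVP in the gas phase. That leaves the height of the climb, for which the calculation finds a barrier in enthalpy above the separated molecules at ωB97M-V/def2-TZVP//B3LYP-D3(BJ)/def2-SVP in the gas phase that comes to 9.5 kcal/mol. The blind forecast of 8.0 kcal/mol for the barrier in enthalpy above the separated molecules at ωB97M-V/def2-TZVP//B3LYP-D3(BJ)/def2-SVP in the gas phase was 1.5 kcal/mol too low, which counts as a hit.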